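Student: How high a barrier can I estimate for this reaction from others that change the same bonds, before I have a calculation of its own?

Tutor: Start with the bonds. The reactant is `[H]/N=[C:2]1\[N:3]2/[C:8](=C(\C)N)[CH:9]12`. In it C2, N3 and C9 make one ring of three atoms, and N3, C8 and C9 make a second one; the two rings are joined along the bond between N3 and C9. C2 carries an imine nitrogen outside the ring, and C8 carries a double bond to a carbon that bears a methyl group and an amino group. The product is `CC(N)=[C:8]=[CH:9][N:3]=[C:2]=N`, an open chain. Reading one drawing against the other, C9-C2 breaks and N3-C8 breaks. C9-C8 rises to a double bond, and N3-C2 rises to a double bond as well. The bond between N3 and C9 stays and becomes the middle of the chain. Which other reactions change the same bonds?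

The members of the class share this much: C9-C2 and N3-C8 break, and C9-C8 and N3-C2 change their bond order, from one reactant molecule, in the RGD1 data set, computed anew at B3LYP-D3(BJ)/def2-SVP. Nothing else is shared by rule. The numbers of the class are counted over the 40 reactions of this class from the RGD1 data set that we have computed anew, each with a path of our own that joins its two ends.

Before a height is named, a word on the convention: energies are given in electronic energy at ωB97M-V/def2-TZVP//B3LYP-D3(BJ)/def2-SVP in the gas phase, unless something else is named, and a barrier is counted from the minimum at the reactant end of the path. The anchor of the class is a median barrier of the class of 51.0 kcal/mol in electronic energy above the minimum at the reactant end of the path. Around it the spread runs from a 10th-percentile barrier of the class of 37.8 kcal/mol to a 90th-percentile barrier of the class of 75.7 kcal/mol. The median is a number of the count and is not this reaction's barrier.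

How is this turned into a number for our molecule? For the barrier, the class card's estimate of 51.8 kcal/mol for the barrier in electronic energy above the minimum at the reactant end of the path at ωB97M-V/def2-TZVP//B3LYP-D3(BJ)/def2-SVP in the gas phase, made without this reaction, came out 22.9 kcal/mol too high. How reliable is the card over its own reactions? The count over them yields a mean absolute error of 11.5 kcal/mol for the card's own estimate of the barrier in electronic energy (the median of the other members), each member left out in turn.

Now the reaction's own energies. For this ring opening the calculation finds a 28.9 kcal/mol barrier in electronic energy above the minimum at the reactant end of the path at ωB97M-V/def2-TZVP//B3LYP-D3(BJ)/def2-SVP in the gas phase. The way from reactant to open chain comes with a reaction energy of -32.9 kcal/mol in electronic energy between the minima at the two ends of the path at ωB97M-V/def2-TZVP//B3LYP-D3(BJ)/def2-SVP in the gas phase. Beside that stands a median reaction energy of the class of 22.0 kcal/mol in electronic energy.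

The lengths remain. At the saddle point the reacting atoms C2, N3, C8 and C9 form a ring of four atoms, and two of its edges are the breaking bonds. How far apart are these atoms there? In the class the upper end of the spread is a 90th-percentile C9-C2 length of 2.57 Å at the transition states of the class and a 90th-percentile N3-C8 length of 2.51 Å. For the carbon-carbon bond of our case, the class card's estimate of 1.89 Å for C9-C2 at the transition state, made without this reaction, came out 0.37 Å too long. For the nitrogen-carbon bond, the class card's estimate of 2.26 Å for N3-C8 at the transition state, made without this reaction, came out 0.12 Å too long. The optimised saddle point itself has C9-C2 at 1.52 Å and N3-C8 at 2.14 Å at the transition state. Which of the two breaking bonds has come further there? To speak of progress, one convention is needed: by bond order is meant the Wiberg bond order in the IAO basis, at B3LYP-D3(BJ)/def2-SVP. On that measure, at the transition state, N3-C8 is further along than C9-C2. As for its place along the path, the transition state is central.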